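`CC(C)(C)O[C:9](=[CH2:5])[CH-:4][N+:7](C)=[CH2:8]>>CC(C)(C)O[C:9]1=[CH:4][N:7](C)[CH2:8][CH2:5]1`

`C[N+:7]([CH-:4][C:9](F)=[CH2:5])=[CH2:8]>>C[N:7]1[CH:4]=[C:9](F)[CH2:5][CH2:8]1`

Read from left to right, both reactions drawn here are of one class: each is a 1,5-electrocyclisation of a C-vinyl azomethine ylide.

In the tert-butoxy member and the fluoro member alike, the reacting skeleton is one open chain of five atoms, running C8, N7, C4, C9, C5. N7 carries a methyl group and a formal positive charge, and a double bond joins it to the methylene end C8. C4 is a carbon with one hydrogen and a formal negative charge, bonded to N7 on one side and to C9 on the other. A double bond joins C9 to the other methylene end, C5. The step links the two ends of the chain: C8-C5 forms, and no bond breaks. C9-C5 drops to a single bond, N7-C8 drops to a single bond, and C4-C9 rises to a double bond. The one group that is changed stands on C9: a tert-butoxy group, attached through its oxygen, in the tert-butoxy member, and a fluorine atom in the fluoro member. C9 keeps its three neighbours and stands next to C5, an atom of the new bond. Each product is a neutral ring of five atoms with one nitrogen, and the changed group remains on a carbon of the ring double bond.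

Each structure is optimised at B3LYP-D3(BJ)/def2-SVP, and the harmonic frequencies are computed on it at the same level; all barriers here come from one level, B3LYP-D3(BJ)/def2-SVP, in the gas phase; a barrier means, for both members, the height above the reactant at its lowest located minimum; a gap is called only where it is larger than 1.0 kcal/mol; to get the zero-point-corrected energy, the harmonic vibrations' zero-point energy is added to the electronic energy. For the tert-butoxy member the barrier in electronic energy is 10.1 kcal/mol, for the fluoro member it is 12.8 kcal/mol: the two lie 2.7 kcal/mol apart, and the tert-butoxy member has the lower barrier. The tert-butoxy member's barrier stands at 9.8 kcal/mol and the fluoro member's at 12.7 kcal/mol in the zero-point-corrected energy: the two lie 2.9 kcal/mol apart, and the tert-butoxy member has the lower barrier. The barriers move by -0.3 kcal/mol for the tert-butoxy member and by -0.1 kcal/mol for the fluoro member between electronic energy and the zero-point-corrected energy; the fluoro member's barrier less the tert-butoxy member's makes a gap of +2.7 kcal/mol before the change and of +2.9 kcal/mol after, a move of 0.2 kcal/mol. Taking the counted pairs of the class together, 123 pairs of 79 reactions, by size, the median move is 0.2 kcal/mol for a barrier and 0.1 kcal/mol for a gap, and eight gaps of ten move by 0.3 kcal/mol or less; among the 61 pairs with a called gap in electronic energy the order is the same in the zero-point-corrected energy for 61, the other way round for none and too close to call for none; this pair is among those counted. As for a further pair of this class, take the gap in electronic energy as the estimate of the gap in the zero-point-corrected energy, usually to within 0.3 kcal/mol; the barriers themselves move at least twice as far: 0.2 kcal/mol in the median against 0.1 kcal/mol; none of these numbers says how accurate the harmonic treatment is. This pair's own move of the gap, 0.2 kcal/mol, lies within the 0.3 kcal/mol of eight in ten; and the order stands: the lower barrier is the tert-butoxy member's in electronic energy and in the zero-point-corrected energy.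

How often such an estimate holds was counted on some computed cases of the class; for further cases it may hold less often.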